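`C[SiH:2](C)[CH2:7]/[CH:3]=[CH:8]/c1ccc([N+](=O)[O-])cc1>>C[SiH:2](C)[C@@H:8](c1ccc([N+](=O)[O-])cc1)[CH:3]=[CH2:7]`

`CC(C)(C)/[CH:8]=[CH:3]/[CH2:7][SiH:2](C)C>>CC(C)(C)[C@H:8]([SiH:2](C)C)[CH:3]=[CH2:7]`

The two reactions shown share their class: either one, taken from left to right as drawn, is a 1,3-silyl shift of an allylsilane.

A single change separates the two structures: where the 4-nitrophenyl member has a 4-nitrophenyl ring, the tert-butyl member has a tert-butyl group. On the left-hand side of each reaction stands an allylsilane. Its silicon atom Si2 carries two methyl groups and one hydrogen and is bonded to the methylene carbon C7. C7 is bonded to C3, and C3 is joined to C8 by a double bond. On the right-hand side stands the isomer in which silicon is attached at the other end of the three-carbon unit, with C3 and C7 now forming a vinyl group.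

The two reactions are alike in their bond changes. The right-hand side has the new bond Si2-C8, and the Si2-C7 bond is gone. C7-C3 rises to a double bond, and C3-C8 drops to a single bond.

The changed group stands directly on C8, an atom whose bonds change, in both members and on both sides. On the left-hand side, C8 is a carbon of the double bond, bearing the group and one hydrogen. On the right-hand side, C8 bears the group, one hydrogen, Si2 and C3. In the 4-nitrophenyl member, a ring carbon is the atom attached to C8, and the nitro group stands at the opposite position of the ring. In the tert-butyl member, the attached atom is the central carbon of the group, which carries three methyl groups.

Both reaction energies are defined alike: the difference between the reactant and the product, each at its lowest located minimum, with the left-hand side subtracted; the level B3LYP-D3(BJ)/def2-SVP and electronic energy are common to the four reaction energies; reactants and products keep their gas-phase structures, and the solvent model is applied to these in a single-point calculation; reaction energies are ranked with their signs, the more negative being the lower, and not ranked at 1.0 kcal/mol or less apart.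

The 4-nitrophenyl member's reaction energy in the gas phase amounts to 5.5 kcal/mol, the tert-butyl member's to 4.2 kcal/mol; the two differ by 1.3 kcal/mol, with the tert-butyl member the lower.

The reaction energies in a conductor-like polarizable continuum model of acetonitrile are 5.7 kcal/mol (the 4-nitrophenyl member) and 4.2 kcal/mol (the tert-butyl member), so that the tert-butyl member lies 1.5 kcal/mol lower.

Run the tert-butyl member's reaction forwards and the 4-nitrophenyl member's backwards, on paper: the energy of that exchange is the tert-butyl member's reaction energy less the 4-nitrophenyl member's.

Putting the conductor-like model of acetonitrile in place of the gas phase shifts the 4-nitrophenyl member's reaction energy by +0.2 kcal/mol and the tert-butyl member's by 0.0 kcal/mol; the difference between the two changes by 0.2 kcal/mol, from -1.3 kcal/mol to -1.5 kcal/mol.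

From 183 reactions of this class 241 pairs were formed and counted: a reaction energy shifts by 0.1 kcal/mol in the median, a difference by 0.2 kcal/mol (sizes only); eight in ten differences change by 0.5 kcal/mol at most; a lower member is named in the gas phase in 133 pairs; in the conductor-like model of acetonitrile that member stays lower in 122, gives way in none, and the call is too close in 11; this pair was itself counted.

In the case of one more pair from this class, the difference in the gas phase serves as the estimate in the conductor-like model of acetonitrile, to within 0.5 kcal/mol eight times out of ten; the lower member stays the lower in 122 of 133 pairs that can be ranked; in this class one reaction energy alone shifts no more than a difference changes: 0.1 kcal/mol against 0.2 kcal/mol in the median; the accuracy of the continuum model is not what these counts test.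

For this pair the rule is off by 0.2 kcal/mol, a miss within the 0.5 kcal/mol that covers eight pairs in ten; the tert-butyl member stays the lower member, in the gas phase and in the conductor-like model of acetonitrile.

How often such an estimate holds was counted on some computed cases of the class; for further cases it may hold less often.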